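Two bonds have to form in `N#CC[C:5]#[N+:7][S-:3].C[C:8](c1cccs1)=[O:1]>>C[C@@:8]1(c2cccs2)[S:3][N:7]=[C:5](CC#N)[O:1]1`: C5-O1 and S3-C8. O1 bonds to C5, and S3 bonds to C8. O1-C8 drops to a single bond. C5-N7 is drawn triple on the left and double on the right. No bond breaks outright in the drawing. The ring that closes has five atoms.

Now the change. The ketone `CC(=O)c1cccs1` stays the same in both reactions. The other molecule differs: `N#CC[C:5]#[N+:7][S-:3]` carries a cyanomethyl group, and `FC(F)(F)[C:5]#[N+:7][S-:3]` carries a trifluoromethyl group. Both groups sit on C5, an atom that gains a bond. Everything else in the two reactions is identical.

I have three questions. How high is the barrier in each member? Which charges on the reacting atoms differ? How evenly do the two new bonds form?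

I take the barrier straight away. Unless something else is named, barriers are counted from the separated molecules and given in electronic energy, in the gas phase, at ωB97M-V/def2-TZVP//B3LYP-D3(BJ)/def2-SVP. For this pair, from the cyanomethyl member to the trifluoromethyl member the barrier in electronic energy above the separated molecules at ωB97M-V/def2-TZVP//B3LYP-D3(BJ)/def2-SVP in the gas phase goes up by 1.6 kcal/mol, from 4.4 kcal/mol to 6.0 kcal/mol.

Next I look inside each transition state. Bond orders are Wiberg bond orders in the IAO basis and charges are IAO charges, at B3LYP-D3(BJ)/def2-SVP. Where on the path does each saddle point sit? The transition state is early in both members.

I start where the change was made. The group stands on C5. The bond to ask about is C5-O1. On C5 itself, the charge on C5 at the transition state of the trifluoromethyl member, 0.14 e, is more negative than that at the transition state of the cyanomethyl member, 0.23 e. At the other end of that forming bond, the charge on O1 at the transition state of the trifluoromethyl member, -0.40 e, is more positive than that at the transition state of the cyanomethyl member, -0.43 e.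

I move on to the other end of the new ring, S3 and C8, and to the progress of both new bonds. The two members are about the same in the mean share of their change in bond order that the two forming bonds have made, the charge on S3 and the charge on C8, all at the transition state.

That leaves the balance between the two bonds. How evenly do C5-O1 and S3-C8 change? The synchronicity at the transition state of the trifluoromethyl member, 0.76, is smaller than that at the transition state of the cyanomethyl member, 0.88.

Where does the step end? The reaction energy in electronic energy between the separate, relaxed molecules of the two sides at ωB97M-V/def2-TZVP//B3LYP-D3(BJ)/def2-SVP in the gas phase for the cyanomethyl member, -40.2 kcal/mol, and that for the trifluoromethyl member, -40.8 kcal/mol, are about the same.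

I finish with a second look at the barrier. The barrier in electronic energy above the separated molecules at B3LYP-D3(BJ)/def2-SVP in the gas phase for the trifluoromethyl member, 1.2 kcal/mol, is higher than that for the cyanomethyl member, -0.2 kcal/mol.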